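`C[C:9]1=[CH:3][C@H:1](c2ccccc2)[O:4][C:6](=O)[CH2:5]1`

Start with the bonds that have to go: C5-C6 and C1-O4 break, as you can read from `C[C:9]1=[CH:3][C@H:1](c2ccccc2)[O:4][C:6](=O)[CH2:5]1>>C[C:9](/[CH:3]=[CH:1]/c1ccccc1)=[CH2:5].O=[C:6]=[O:4]`. And what takes their place? C5-C9 rises to a double bond, C3-C1 rises to a double bond, O4-C6 rises to a double bond, and C9-C3 drops to a single bond. The ring of the reactant has six atoms, and it opens into two molecules, `C=C(C)/C=C/c1ccccc1` and `O=C=O`. The step drawn here, read from left to right, is a retro-hetero-Diels-Alder loss of carbon dioxide from a 3,6-dihydro-2-pyranone to a diene.

Now ask yourselves two things. How high is the saddle point of this step? And when somebody quotes "the barrier", which number do they mean? The level is ωB97M-V/def2-TZVP//B3LYP-D3(BJ)/def2-SVP in the gas phase and the energies are given in electronic energy, unless something else is named; a barrier is counted from the reactant at its lowest located minimum. The calculation gives this step a barrier of 36.5 kcal/mol in electronic energy above the reactant at its lowest located minimum at ωB97M-V/def2-TZVP//B3LYP-D3(BJ)/def2-SVP in the gas phase.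

Let us walk through the kinds of energy, one at a time. What happens at the zero-point energy? You read a barrier of 34.2 kcal/mol in electronic energy with zero-point energy above the reactant at its lowest located minimum at ωB97M-V/def2-TZVP//B3LYP-D3(BJ)/def2-SVP in the gas phase. And the enthalpy? Here the step shows a barrier of 34.5 kcal/mol in enthalpy above the reactant at its lowest located minimum at ωB97M-V/def2-TZVP//B3LYP-D3(BJ)/def2-SVP in the gas phase. Next stop is the free energy, with a barrier of 34.2 kcal/mol in free energy (harmonic, 1 atm) above the reactant at its lowest located minimum at ωB97M-V/def2-TZVP//B3LYP-D3(BJ)/def2-SVP in the gas phase. How are the low modes handled? Treated after Grimme, they leave you with a barrier of 33.9 kcal/mol in free energy (low modes after Grimme, 1 atm) above the reactant at its lowest located minimum at ωB97M-V/def2-TZVP//B3LYP-D3(BJ)/def2-SVP in the gas phase. The standard state of a free energy is the fixed reference concentration at which every dissolved species is counted. Take the harmonic free energy to that other footing and you find a barrier of 34.2 kcal/mol in free energy (harmonic, 1 M) above the reactant at its lowest located minimum at ωB97M-V/def2-TZVP//B3LYP-D3(BJ)/def2-SVP in the gas phase. The same move with the Grimme treatment brings a barrier of 33.9 kcal/mol in free energy (low modes after Grimme, 1 M) above the reactant at its lowest located minimum at ωB97M-V/def2-TZVP//B3LYP-D3(BJ)/def2-SVP in the gas phase.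

You can take the same walk at the level of the geometries as well. Going from electronic energy to electronic energy with zero-point energy at B3LYP-D3(BJ)/def2-SVP in the gas phase lowers the barrier, counted from the reactant at its lowest located minimum, by 2.3 kcal/mol. Going from electronic energy to free energy (harmonic, 1 atm) at B3LYP-D3(BJ)/def2-SVP in the gas phase lowers the barrier, counted from the reactant at its lowest located minimum, by 2.4 kcal/mol.

Next, keep the geometries and swap the level. On the geometries optimised at B3LYP-D3(BJ)/def2-SVP, the saddle point's and those of the minima on both sides, the barrier in electronic energy above the reactant at its lowest located minimum in the gas phase comes to 29.9 kcal/mol at B3LYP-D3(BJ)/def2-SVP, 40.5 kcal/mol at M06-2X/6-31G(d), 34.2 kcal/mol at ωB97X-D/def2-TZVP and 36.5 kcal/mol at ωB97M-V/def2-TZVP. How does each stand against the geometry's own level? Set against B3LYP-D3(BJ)/def2-SVP, M06-2X/6-31G(d)//B3LYP-D3(BJ)/def2-SVP raises the barrier, counted from the reactant at its lowest located minimum, by 10.6 kcal/mol, both in electronic energy in the gas phase. Set against B3LYP-D3(BJ)/def2-SVP, ωB97X-D/def2-TZVP//B3LYP-D3(BJ)/def2-SVP raises the barrier, counted from the reactant at its lowest located minimum, by 4.3 kcal/mol, both in electronic energy in the gas phase.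

Where does the step lead? The step has a reaction energy in electronic energy between the minima at the two ends of the path at B3LYP-D3(BJ)/def2-SVP in the gas phase that comes to -4.2 kcal/mol. The calculation closes with a reaction energy in electronic energy between the minima at the two ends of the path at ωB97M-V/def2-TZVP//B3LYP-D3(BJ)/def2-SVP in the gas phase that comes to -1.4 kcal/mol.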